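Look at the two reactions as drawn before you think about any energy. The methyl member is `C[OH:8].[H]/N=[CH:6]\[CH2:5]C>>C[CH3:5].[H]/N=[CH:6]\[O:8]C`, and the 2-methyloxiran-2-yl member is `[H]/N=[CH:6]\[CH2:5]C1(C)CO1.C[OH:8]>>[H]/N=[CH:6]\[O:8]C.CC1([CH3:5])CO1`. Methanol is one reactant in both, and an imine is the other. Which bonds change? C5-H8 forms and C6-O8 forms, while O8-H8 breaks and C5-C6 breaks. At the saddle point the four reacting atoms make a ring of four atoms. C6 is the imine carbon, and C5 is the methylene carbon next to it. Where does the one change sit? It sits on C5, an atom that takes part in two of the changing bonds. In one member C5 bears a methyl group. In the other it bears a three-membered ring of two carbons and one oxygen, attached through the ring carbon that also holds a methyl group. The imine end and the methanol are drawn alike in both.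

What would you expect from that? The forecaster reasoned that the hydrogen would go from oxygen to carbon much like a proton. It reasoned that C5 would then carry partial negative charge at the saddle point. The forecaster thought that a methyl neighbour would do nothing to help bear that charge. The forecaster argued that the ring oxygen would pull electron density away from C5 through the ring carbon, and it reasoned that the small ring would make that carbon act as a more electronegative neighbour. It expected the 2-methyloxiran-2-yl member to have the lower barrier, by a moderate margin.

A word on conventions: energies are given in electronic energy at B3LYP-D3/TZVP in the gas phase, unless something else is named, and a barrier is counted from the separate reactants, each as the data set optimised it on its own. The energies are the RGD1 data set's own, at B3LYP-D3/TZVP; the set assigned each saddle point to its reaction with a trained classifier and reports no path followed from any of them at a DFT level; bond orders and charges are ours, at B3LYP-D3(BJ)/def2-SVP on the data set's geometries. On which member comes out below: the blind forecast that the 2-methyloxiran-2-yl member would have the lower barrier holds: the barrier in electronic energy at B3LYP-D3/TZVP in the gas phase (above the separate reactants, each as the data set optimised it on its own) for the methyl member, 78.8 kcal/mol, is higher than that for the 2-methyloxiran-2-yl member, 74.0 kcal/mol. As for the size of the difference, the blind forecast of 2.0 kcal/mol for the gap by which the 2-methyloxiran-2-yl member would lie below the other, both barriers taken in electronic energy at B3LYP-D3/TZVP in the gas phase (above the separate reactants, each as the data set optimised it on its own), came out 2.8 kcal/mol too small. Put as one number, the barrier in electronic energy at B3LYP-D3/TZVP in the gas phase (above the separate reactants, each as the data set optimised it on its own) of the 2-methyloxiran-2-yl member lies 4.8 kcal/mol below that of the methyl member.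

Now set the two saddle points side by side. The changed group stands on C5. The bond to ask about at once is C5-C6, and here C5-C6 at the transition state of the 2-methyloxiran-2-yl member, 2.28 Å, is longer than that bond at the transition state of the methyl member, 2.13 Å. The other bond at C5 is the one to hydrogen: C5-H8 at the transition state of the 2-methyloxiran-2-yl member, 1.57 Å, is longer than that bond at the transition state of the methyl member, 1.40 Å. And where is that hydrogen relative to its oxygen? In the optimised structures O8-H8 at the transition state of the methyl member, 1.22 Å, is longer than H8-O8 at the transition state of the 2-methyloxiran-2-yl member, 1.10 Å. The remaining bond is at the imine carbon, where C6-O8 at the transition state of the 2-methyloxiran-2-yl member, 1.82 Å, is shorter than that bond at the transition state of the methyl member, 1.86 Å.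

How far has each bond come? You need one definition before that: the charges are IAO charges and the bond orders are of Wiberg's kind, in the IAO basis, at B3LYP-D3(BJ)/def2-SVP on the data set's geometries. For the methyl member the calculation finds that at the transition state of the methyl member, C5-C6 is further along than C5-H8, and at the transition state of the methyl member, C6-O8 and C5-H8 are about equally far along. For the other member, at the transition state of the 2-methyloxiran-2-yl member, C5-C6 is further along than C5-H8, and at the transition state of the 2-methyloxiran-2-yl member, C5-C6 is further along than H8-O8. On position, the transition state is central in both members. For the two sides of the step, the reaction energy in electronic energy at B3LYP-D3/TZVP in the gas phase (between the molecules of the two sides, each as the data set optimised it on its own) for the methyl member, -6.8 kcal/mol, and that for the 2-methyloxiran-2-yl member, -6.7 kcal/mol, are about the same.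

That leaves the charges on the four atoms. Computed for two of them, the two members are about the same in the charge on H8 and the charge on C6, all at the transition state. On the carbon that holds the varied group, the charge on C5 at the transition state of the methyl member, -0.44 e, is more positive than that at the transition state of the 2-methyloxiran-2-yl member, -0.53 e. On the methanol oxygen, the charge on O8 at the transition state of the 2-methyloxiran-2-yl member, -0.43 e, is more positive than that at the transition state of the methyl member, -0.49 e. Which of these charges goes with the barrier in this pair? In this pair the lower barrier in electronic energy at B3LYP-D3/TZVP in the gas phase goes with the less negative charge on O8 at the transition state.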